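What barrier does the step `C1CC(CC1)n1c2c(c(c1)Br)[c:6](ncn2)[Cl:7].Fc1cc[c:8](cc1)[O-:2]>>[Cl-:7].Brc1c2[c:6](ncnc2n(c1)C1CCCC1)[O:2][c:8]1ccc(cc1)F` have, and how long are its two changing bonds at the transition state?

The forecaster reasoned that C6 should be activated because the neighbouring ring nitrogen and the nitrogen para to it could carry negative charge. It reasoned that the fused pyrrole ring would work against this, since its nitrogen should donate electron density into the pyrimidine. It thought the bromine would give back a little through its inductive pull. The forecaster judged the para fluorine to change little and the cyclopentyl group to be nearly irrelevant. It judged chloride to be a good leaving group and phenoxide to be a delocalised nucleophile of moderate strength. It expected one transition state with a nearly tetrahedral ring carbon. The forecaster assumed only a small entropy change on reaching that transition state. The forecaster argued that the barrier should reflect the partial localisation of the phenoxide charge. It argued that the donating pyrrole ring and the stabilised nucleophile should push the barrier up. The forecaster expected the new carbon-oxygen bond to be clearly longer than a finished aryl ether bond. It expected the carbon-chlorine bond to be stretched beyond its normal length, since expulsion should come after attack.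

In kind, the step is an attack of an anionic nucleophile at an aromatic carbon that bears a halogen.

As drawn, C6 bears Cl7 in the substrate, and O2 is the charged oxygen on C8 of the 4-fluorophenoxide. In the product C6 bears O2 and Cl7 stands alone as chloride. C6-O2 forms and Cl7-C6 breaks.

Energies are gas-phase free energy (1 atm, 298 K, Grimme's treatment of low modes), counted from the two partners' complex, where nothing else is named. Structures and energies come from OrbMol v2, which is a neural network potential.

The overall energy comes before the barrier. The step as a whole has a -30.3 kcal/mol reaction energy, between the minima at either end, the products staying together as one complex.

How large is the barrier? The computation finds a barrier of 9.2 kcal/mol. The blind forecast of 14.0 kcal/mol for the barrier proved 4.8 kcal/mol too high. The path was followed from one initial conformer.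

Now the geometry of the saddle point. GFN2-xTB provided both the charges and the Wiberg bond orders.

The new bond comes next. The computed structure shows C6-O2 of length 1.92 Å in the transition state. The guess of 1.82 Å for C6-O2 ended up 0.10 Å too short. The computed structure carries a C6-O2 bond order of 0.37, beside a C8-O2 bond order of 1.24. In the product the calculation returns C6-O2 measuring 1.36 Å at the end of the path. The substrate has taken up charge at the transition state, and the 4-fluorophenoxide has given up charge at the transition state.

The breaking bond remains. For this bond the calculation assigns a Cl7-C6 bond order of 0.92 at the saddle point. Its lengths are Cl7-C6 measuring 1.73 Å at the path's start and Cl7-C6 measuring 1.77 Å in the transition state. The guess of 2.05 Å for Cl7-C6 was 0.28 Å too long. The potential stands in for ωB97M-V in def2-TZVPD. To match DFT on similar steps, the energy of the saddle point was lowered by three tenths of a kcal/mol.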